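The structures of `[CH:8]#[N+:5][CH2-:2].CCOC(=O)C[C:3]#[CH:1]>>CCOC(=O)C[C:3]1=[CH:1][CH2:2][N:5]=[CH:8]1` tell which groups sit at the reacting atoms. In `[CH:8]#[N+:5][CH2-:2]`, N5 carries the positive charge and stands between C8, which bears one hydrogen, and C2, a methylene end with the negative charge. In `[CH:1]#[C:3]CC(=O)OCC`, the triple bond runs between C1, which bears one hydrogen, and C3, which bears a methylene group. That methylene group links C3 to the ester group, an ethyl ester.

Which bonds must change? C8-C3 forms and C2-C1 forms, two new bonds, and the ring of the product has five atoms: C3, C1, C2, N5 and C8. C3-C1 and N5-C8 are each drawn triple on the left and double in that ring. As drawn, from left to right, this step is a 1,3-dipolar cycloaddition of a nitrile ylide to an alkyne.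

Where was the saddle point of this step located? Its geometry and those of the minima on both sides were optimised at B3LYP-D3(BJ)/def2-SVP in the gas phase, and every other level here is a single point on those geometries. What does each of those levels do to the barrier, how high is the barrier at each, and what reaction energy comes with each? The setting, unless another is named: electronic energy, B3LYP-D3(BJ)/def2-SVP, the gas phase, with a barrier measured from the separated molecules.

Take B3LYP/def2-SVP first, which shares its basis set with the geometry's own level. In electronic energy in the gas phase, the change from B3LYP-D3(BJ)/def2-SVP to B3LYP/def2-SVP//B3LYP-D3(BJ)/def2-SVP raises the barrier, counted from the separated molecules, by 6.6 kcal/mol.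

Next, B3LYP-D3(BJ)/6-31G(d) differs from the geometry's own level in the basis set alone. In electronic energy in the gas phase, the change from B3LYP-D3(BJ)/def2-SVP to B3LYP-D3(BJ)/6-31G(d)//B3LYP-D3(BJ)/def2-SVP lowers the barrier, counted from the separated molecules, by 1.7 kcal/mol.

The last two levels share one basis set with each other, and each differs from the geometry's own level in both functional and basis set. In electronic energy in the gas phase, the change from B3LYP-D3(BJ)/def2-SVP to M06-2X/def2-TZVP//B3LYP-D3(BJ)/def2-SVP raises the barrier, counted from the separated molecules, by 2.8 kcal/mol. In electronic energy in the gas phase, the change from B3LYP-D3(BJ)/def2-SVP to PBE0-D3(BJ)/def2-TZVP//B3LYP-D3(BJ)/def2-SVP moves the barrier, counted from the separated molecules, by 0.2 kcal/mol: the two values count as about the same.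

What are the barriers themselves, level by level? On the geometries optimised at B3LYP-D3(BJ)/def2-SVP, the saddle point's and those of the minima on both sides, the barrier in electronic energy above the separated molecules in the gas phase comes to 4.8 kcal/mol at B3LYP-D3(BJ)/def2-SVP, 11.4 kcal/mol at B3LYP/def2-SVP, 3.1 kcal/mol at B3LYP-D3(BJ)/6-31G(d), 7.6 kcal/mol at M06-2X/def2-TZVP and 5.0 kcal/mol at PBE0-D3(BJ)/def2-TZVP.

Now the reaction energies, in the same order of levels. The series opens with a -94.0 kcal/mol reaction energy in electronic energy between the separate, relaxed molecules of the two sides at B3LYP-D3(BJ)/def2-SVP in the gas phase. The calculation then has a -88.5 kcal/mol reaction energy in electronic energy between the separate, relaxed molecules of the two sides at B3LYP/def2-SVP//B3LYP-D3(BJ)/def2-SVP in the gas phase. Next in line comes a -98.1 kcal/mol reaction energy in electronic energy between the separate, relaxed molecules of the two sides at B3LYP-D3(BJ)/6-31G(d)//B3LYP-D3(BJ)/def2-SVP in the gas phase. After that stands a -92.3 kcal/mol reaction energy in electronic energy between the separate, relaxed molecules of the two sides at M06-2X/def2-TZVP//B3LYP-D3(BJ)/def2-SVP in the gas phase. The series closes with a -100.7 kcal/mol reaction energy in electronic energy between the separate, relaxed molecules of the two sides at PBE0-D3(BJ)/def2-TZVP//B3LYP-D3(BJ)/def2-SVP in the gas phase.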